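`CC(=O)/[C:3](C)=[S+:6]/[O-:1].c1coc(C[C:5]#[CH:8])n1`

I begin with the bonds. C3-C8 and O1-C5 are the two that form in `CC(=O)/[C:3](C)=[S+:6]/[O-:1].c1coc(C[C:5]#[CH:8])n1>>CC(=O)[C@@:3]1(C)[S:6][O:1][C:5](Cc2ncco2)=[CH:8]1`. Nothing is drawn as breaking. C3-S6 drops to a single bond. C8-C5 is triple on the left and double on the right. The product ring holds five atoms: C3, S6, O1, C5 and C8.

Now the one change. `CC(=O)/C(C)=[S+]/[O-]` stays the same in both reactions. The alkyne carries the varied group: `[CH:8]#[C:5]Cc1ncco1` in the oxazol-2-yl member, `[CH:8]#[C:5]CC(F)F` in the difluoromethyl member. In each, the group stands on the methylene carbon joined to C5. C5 gains a bond. That methylene carbon is next to C5, and the group is one bond beyond it, on no reacting atom.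

I put my questions down. What does the swap do to the barrier? What happens to O1-C5 at the saddle point? What happens to C3-C8, at the other end of the alkyne? Where does each reaction end?

I need energies now. Energies are given in electronic energy at ωB97M-V/def2-TZVP//B3LYP-D3(BJ)/def2-SVP in the gas phase and a barrier is counted from the separated molecules, unless something else is named. The oxazol-2-yl member has a barrier for the oxazol-2-yl member of 20.9 kcal/mol in electronic energy above the separated molecules at ωB97M-V/def2-TZVP//B3LYP-D3(BJ)/def2-SVP in the gas phase. The difluoromethyl member has a barrier for the difluoromethyl member of 21.9 kcal/mol in electronic energy above the separated molecules at ωB97M-V/def2-TZVP//B3LYP-D3(BJ)/def2-SVP in the gas phase. Set side by side, the barrier in electronic energy above the separated molecules at ωB97M-V/def2-TZVP//B3LYP-D3(BJ)/def2-SVP in the gas phase of the oxazol-2-yl member lies 1.1 kcal/mol below that of the difluoromethyl member.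

Now each saddle point. The oxazol-2-yl transition state has its reacting atoms in a ring of five atoms, s-trans at the carbonyl group on C3. The difluoromethyl transition state: a ring of five atoms, s-trans.

The methylene carbon of the group is joined to C5. The bond I look at now is O1-C5. In the optimised structures, O1-C5 at the transition state of the difluoromethyl member, 2.25 Å, is longer than that bond at the transition state of the oxazol-2-yl member, 2.19 Å.

Then C3-C8. The oxazol-2-yl structure has a C3-C8 distance of 2.16 Å at the transition state of the oxazol-2-yl member. The difluoromethyl structure has a C3-C8 distance of 2.13 Å at the transition state of the difluoromethyl member.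

Next, how far the bonds have come, and how evenly. Bond orders are Wiberg bond orders in the IAO basis, at B3LYP-D3(BJ)/def2-SVP. The two members are about the same in the mean share of their change in bond order that the two forming bonds have made and the synchronicity, all at the transition state. Where on the path does the saddle point stand? The transition state is early in both members.

And where does each reaction end? The reaction energy in electronic energy between the separate, relaxed molecules of the two sides at ωB97M-V/def2-TZVP//B3LYP-D3(BJ)/def2-SVP in the gas phase for the oxazol-2-yl member, -54.2 kcal/mol, is lower than that for the difluoromethyl member, -51.4 kcal/mol.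

One more look at the two barriers. The barrier in electronic energy above the separated molecules at B3LYP-D3(BJ)/def2-SVP in the gas phase for the difluoromethyl member, 11.4 kcal/mol, and that for the oxazol-2-yl member, 11.6 kcal/mol, are about the same.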